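Look at the step: `[Rh+2:5]<-1<-2<-3<-4(<-[cH]5[cH]1[cH]2[cH]3[cH-]54)([O:3]C(C)=[O:4])<-[n:6]1c(nccc1Sc1ccc(Cl)c(Cl)c1)-c1[cH:1]cc(cn1)F>>[Rh+2:5]1<-2<-3<-4<-5(<-[O:3]=C([OH:4])C)(<-[cH]6[cH-]5[cH]2[cH]4[cH]63)<-[n:6]2c(Sc3ccc(c(c3)Cl)Cl)ccnc2-c2[c:1]1cc(F)cn2` Begin at the far end, on the benzene ring with its pair of chlorines. A sulfur links that ring to a pyrimidine, at the carbon beside N6. The carbon on the other side of N6 bears a fluoropyridine, attached through the ring carbon next to the pyridine nitrogen, and C1, with H1 on it, is the neighbouring carbon of that ring. N6 leads you on to Rh5. What else sits on the metal? In the starting complex Rh5 holds cyclopentadienyl and acetate. And what of C1? At the start C1 is within reach of Rh5, a contact that is not drawn. What happens to these atoms? In the drawing Rh5-C1 and H1-O4 form while C1-H1 breaks. What happens here is a metalation of an aromatic carbon by rhodium, with the proton passed to a bound carboxylate. The whole bears a single positive charge overall, and the counterion was left out. OrbMol v2 (a neural network potential) produced the energies and structures.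

The forecaster saw the drawing, the type of step and a note on the start, and no number. It judged the start to be well along the path, with O4 free and pointing at H1 and the chelating N6 already holding the arene side-on to the metal, and it reasoned that most of the cost of bringing the carbon-hydrogen bond to the metal was paid before the minimum. It took the cationic metal and the bare cyclopentadienyl ring, poorer in electrons and less crowded than a permethylated ring, to favour a tight saddle point, with the metal-carbon bond almost formed while the proton crossed to O4. It added that the free ring nitrogen and the fluorine, pulling electrons from the pyridine ring, made H1 more acidic and should strengthen the new metal-aryl bond, while the twist that flattened the new metallacycle cost a little strain. From this it settled on a short, low step. It pictured C1-H1 clearly stretched, with the proton shared but still a little nearer carbon. For the finish it saw acetic acid kept on the cation through O3 and a strong aryl bond gained in a chelate, and it looked for a mild release of energy.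

What did the calculation find at the metal? Rh5-C1 moves from 2.54 Å through 2.22 Å at the top to 2.02 Å. And the forecast for that bond? The forecast of 2.17 Å for Rh5-C1 at the transition state lay 0.05 Å too short. Now follow the proton. C1-H1 goes from 1.09 Å at the outset to 1.26 Å at the top, and H1-O4 is 1.41 Å at the top and 0.98 Å at the finish. How did the forecaster do on it? For C1-H1 in the transition state the forecast came to 1.34 Å, 0.08 Å too long. The angle C1-H1-O4 is 165° at the top. What of the acetate oxygen that stays on the metal? Rh5-O3 moves from 2.02 Å through 2.06 Å at the top to 2.14 Å. Around the metal, the angle N6-Rh5-C1 is 78° at the top and 79° at the finish, and at the top the angle O3-Rh5-C1 comes to 101°.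

Then the energies. OrbMol v2 approximates ωB97M-V/def2-TZVPD; a small network trained at that level on like steps corrected the electronic energies. Zero-point energy is missing from the electronic energies, while a hydrogen moves in this step. The scale is gas-phase electronic energy, from the first minimum. From there the path makes a climb of 5.8 kcal/mol to the saddle point. A single initial conformer stands behind the barrier. The barrier starts from the form with a free carboxylate arm, not from the chelate. For the barrier the forecast stood at 7.0 kcal/mol, 1.2 kcal/mol too high. Where does the path end? The step ends 16.0 kcal/mol below its start, and the finish faces a return barrier of 21.8 kcal/mol. On end minus start the forecaster offered -5.0 kcal/mol, which is 11.0 kcal/mol too high. This is a single step of the cycle, from a complex treated as formed.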